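The bonds to break are read from `CO[C@@:9]1(C)[O:6][O:4][O:7][CH2:3]1>>[O:7]=[CH2:3].CO/[C:9](C)=[O+:6]/[O-:4]`. The step drawn here, read from left to right, is a cycloreversion of a primary ozonide to a carbonyl oxide and a carbonyl compound. C9-C3 and O4-O7 are the two that break, and no bond forms. The reactant is a five-membered ring of C9, O6, O4, O7 and C3, with three oxygens in a row. C9 carries a methoxy group and a methyl group and is drawn as a stereocentre; C3 is a methylene end bearing two hydrogens. Losing both bonds opens the ring and leaves two molecules. One is formaldehyde: C3 keeps O7, and O7-C3 rises to a double bond. The other holds C9, O6 and O4 in a chain: C9-O6 rises to a double bond, O6 carries the formal positive charge, and O4, bonded to O6 alone, carries the formal negative charge. Every barrier here is an electronic energy at B3LYP-D3(BJ)/def2-SVP; as its zero a barrier has the reactant at its lowest located minimum; a solvent model enters by single points alone, on the geometries optimised in the gas phase. For this step the calculation gives a barrier of 14.9 kcal/mol in the gas phase and of 12.3 kcal/mol in a conductor-like polarizable continuum model of acetonitrile: a change of -2.6 kcal/mol. Across the 32 steps counted in this class, the barrier shifts by a median of -3.1 kcal/mol, in eight of ten steps by -3.6 kcal/mol to -2.4 kcal/mol; this step is one of the counted; it lies within that span. When a further step of the class is taken up, to get the barrier in the conductor-like model of acetonitrile, take 3.1 kcal/mol off the one in the gas phase; the margin that goes with the estimate is 0.7 kcal/mol, the span's greatest distance from the median; the margin takes up the spread of the shift: how near a continuum model comes to a real solvent is another matter. With this step's own numbers the rule reads 14.9 kcal/mol less 3.1 kcal/mol, or 11.8 kcal/mol, beside 12.3 kcal/mol computed in the conductor-like model of acetonitrile; the gap, 0.5 kcal/mol, lies inside the margin; with nothing taken off the gap would be 2.6 kcal/mol.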